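`O=C[N:8]([CH:3]=[O:7])[CH3:6]`

How much does the barrier for this methyl shift depend on the level of theory?

Let us start with what the drawing tells us. In the reactant, N8 carries three groups: the methyl group with C6, the formyl group made of C3 and O7, and a second formyl group. The reaction as drawn is `O=C[N:8]([CH:3]=[O:7])[CH3:6]>>O=C/[N:8]=[CH:3]/[O:7][CH3:6]`. Read the two sides against each other. The methyl carbon C6 sits on N8 on the left and on O7 on the right, and the second formyl group stays on N8 throughout. C6-O7 forms and C6-N8 breaks. N8-C3 rises to a double bond, and C3-O7 drops to a single bond.

The saddle point and the minima on both sides were optimised at B3LYP-D3(BJ)/def2-SVP in the gas phase. At that saddle point the reacting atoms form a ring of four atoms. Every other level we look at is a single point on those geometries. Two questions are open. How high is the barrier at the level of the geometry, and how far does the number differ at each other level?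

Energies are given in electronic energy at B3LYP-D3(BJ)/def2-SVP in the gas phase, unless something else is named, and a barrier is counted from the minimum at the reactant end of the path. For this methyl shift the calculation gives a barrier of 75.2 kcal/mol in electronic energy above the minimum at the reactant end of the path at B3LYP-D3(BJ)/def2-SVP in the gas phase. The step comes with a 24.9 kcal/mol reaction energy in electronic energy between the minima at the two ends of the path at B3LYP-D3(BJ)/def2-SVP in the gas phase.

Now take the other levels one at a time, beginning with the one that shares its basis set with the geometry's own. Here the saddle point lies at a barrier of 75.1 kcal/mol in electronic energy above the minimum at the reactant end of the path at B3LYP/def2-SVP//B3LYP-D3(BJ)/def2-SVP in the gas phase. The two ends of the path are separated by a 23.9 kcal/mol reaction energy in electronic energy between the minima at the two ends of the path at B3LYP/def2-SVP//B3LYP-D3(BJ)/def2-SVP in the gas phase. In electronic energy in the gas phase, the change from B3LYP-D3(BJ)/def2-SVP to B3LYP/def2-SVP//B3LYP-D3(BJ)/def2-SVP moves the barrier, counted from the minimum at the reactant end of the path, by 0.1 kcal/mol, which counts as about the same.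

Next comes M06-2X/def2-TZVP, with a different functional and a different basis set. Single points there yield a barrier of 80.5 kcal/mol in electronic energy above the minimum at the reactant end of the path at M06-2X/def2-TZVP//B3LYP-D3(BJ)/def2-SVP in the gas phase. For the ends of the path we get a 22.3 kcal/mol reaction energy in electronic energy between the minima at the two ends of the path at M06-2X/def2-TZVP//B3LYP-D3(BJ)/def2-SVP in the gas phase. In electronic energy in the gas phase, the change from B3LYP-D3(BJ)/def2-SVP to M06-2X/def2-TZVP//B3LYP-D3(BJ)/def2-SVP raises the barrier, counted from the minimum at the reactant end of the path, by 5.3 kcal/mol.

Last, on the same structures the step shows a barrier of 76.5 kcal/mol in electronic energy above the minimum at the reactant end of the path at ωB97M-V/def2-TZVP//B3LYP-D3(BJ)/def2-SVP in the gas phase. Its two ends differ by a 22.8 kcal/mol reaction energy in electronic energy between the minima at the two ends of the path at ωB97M-V/def2-TZVP//B3LYP-D3(BJ)/def2-SVP in the gas phase. In electronic energy in the gas phase, the change from B3LYP-D3(BJ)/def2-SVP to ωB97M-V/def2-TZVP//B3LYP-D3(BJ)/def2-SVP raises the barrier, counted from the minimum at the reactant end of the path, by 1.3 kcal/mol.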